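Student: What happens to the aryl radical in this amide, and what does that cost?

Tutor: How high is the barrier to the one new bond in this step, and where does the step finish? Begin with the reaction as drawn, with labels on the reacting atoms: `c1ccc[c:6]c1N(C(=O)c1cc2n(n1)CCN(C2)C(c1occc1C)=O)C[CH:3]=[CH2:5]>>c1(C)ccoc1C(N1CCn2c(cc(n2)C(N2C[CH:3][CH2:5][c:6]3c2cccc3)=O)C1)=O`

Read the left side. C6 is the aryl carbon with the unpaired electron, and it stands next to the ring carbon bonded to the amide nitrogen. That nitrogen also carries a carbonyl group and the allyl group. In the allyl group, C5 is the terminal carbon and C3 is the inner one, joined to C5 by the double bond.

Now read the right side. C5-C6 forms, C5-C3 becomes a single bond, and the unpaired electron is drawn on C3.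

The step is a closure of a six-membered ring by an aryl radical on an allyl group.

How far apart are C5 and C6 at the saddle point, and has C5-C3 lengthened there? The calculation yields C5-C6 measuring 2.33 Å in the transition state, beside C5-C3 measuring 1.34 Å in the transition structure. The double bond appears as C5-C3 at 1.32 Å at the reactant end of the path. The new ring holds C5-C6 at 1.51 Å at the path's product end and C5-C3 at 1.49 Å at the end of the path.

Now the energies. Here, barriers count from the path's first minimum, as gas-phase electronic energy. The neural network potential OrbMol v2 provided the coordinates and energies.

So how high is the climb? The step has a 5.0 kcal/mol barrier. And where does it finish? The calculation arrives at a reaction energy of -39.5 kcal/mol, between the minima at either end. The path was followed from one starting conformer. The potential was trained to match ωB97M-V/def2-TZVPD.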